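Bonds to account for in `CO[C@@:9]1(C)[O:6][O:7][O:1][CH2:8]1>>[O:1]=[CH2:8].CO/[C:9](C)=[O+:6]/[O-:7]`: C9-C8 and O7-O1 break, while C9-O6 and O1-C8 each rise to a double bond. The step drawn here, read from left to right, is a cycloreversion of a primary ozonide to a carbonyl oxide and a carbonyl compound. The reactant `CO[C@:9]1(C)[CH2:8][O:1][O:7][O:6]1` is a five-membered ring of C9, O6, O7, O1 and C8, with its three oxygens in a row and O7 in the middle. C9 carries a methoxy group and a methyl group besides its two ring bonds, and it is a stereocentre as drawn. C8 is a ring methylene between C9 and O1. Two molecules result: formaldehyde `[CH2:8]=[O:1]`, made up of C8 and O1, and the carbonyl oxide `CO/[C:9](C)=[O+:6]/[O-:7]`, in which O6 bears a formal positive charge and the terminal O7 a formal negative charge. Barriers from the reactant at its lowest located minimum, in electronic energy, in the gas phase, on geometries optimised at B3LYP-D3(BJ)/def2-SVP. From M06-2X/def2-TZVP to ωB97M-V/def2-TZVP this step's barrier goes from 26.8 kcal/mol to 25.5 kcal/mol: by -1.3 kcal/mol. The class's own record, 31 steps computed alike: a median move of -1.4 kcal/mol, eight of ten from -1.8 kcal/mol to -1.3 kcal/mol: this step lies at the upper edge of that span. The barrier at ωB97M-V/def2-TZVP of a next step computed alike is estimated by its barrier at M06-2X/def2-TZVP with the class's median added, give or take 0.4 kcal/mol: eight of ten or more of the counted steps lay inside. This step's own barriers, 26.8 kcal/mol at M06-2X/def2-TZVP and 25.5 kcal/mol at ωB97M-V/def2-TZVP, differ by 1.3 kcal/mol; adding the median gives 25.4 kcal/mol and leaves 0.1 kcal/mol: within the allowance. This step is itself among the 31 steps counted. ωB97M-V/def2-TZVP puts the barriers of this class too high, and here B3LYP-D3(BJ)/def2-SVP happens to be the better guide: in the gas phase it gives this step an electronic barrier of 14.9 kcal/mol above the reactant at its lowest located minimum.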